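`O=c1o[cH:2][cH:6][cH:1][c:4]1Cl.c1ccc([C:7]#[CH:8])nc1>>O=C1O[C@H:2]2[CH:6]=[CH:1][C@:4]1(Cl)[C:7](c1ccccn1)=[CH:8]2`

`O=c1o[cH:2][cH:6][cH:1][c:4]1F.c1ccc([C:7]#[CH:8])nc1>>O=C1O[C@@H:2]2[CH:6]=[CH:1][C@@:4]1(F)[C:7](c1ccccn1)=[CH:8]2`

One class holds both reactions shown: taken from left to right as drawn, either one is a Diels-Alder reaction of a 2-pyrone with an alkyne.

One atom separates the two structures: the chloro member carries chlorine on C4 of the pyrone where the fluoro member carries fluorine. On the left-hand side of each reaction stand two separate molecules, the halogenated pyrone and the alkyne, whose C7 bears a pyridine ring and whose C8 is the terminal carbon with its hydrogen. In the pyrone ring, C2 stands next to the ring oxygen, C4 next to the carbonyl carbon, and C6 and C1 lie between them. On the right-hand side of each reaction stands one molecule, a bridged bicycle with C2 and C4 as its bridgeheads, joined by three two-atom bridges: the carbonyl carbon with the ring oxygen, the pair C6 and C1, and the pair C7 and C8. Two bonds form in both members, C4-C7 and C2-C8, each a new single bond. No bond breaks as drawn. C4-C1 drops to a single bond, and C6-C2 drops to a single bond. C1-C6 rises to a double bond. C7-C8, drawn triple on the left-hand side, is drawn double on the right-hand side. The changed group is the halogen. On the left-hand side it stands on C4, an atom that gains the bond C4-C7; on the right-hand side it stands on C4 as well, at a bridgehead.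

A difference of 1.0 kcal/mol or less is too close to call; above that, the lower reaction energy is the more negative or less positive one; the four numbers rest on the structures optimised in the gas phase; for both members the reaction energy is taken between the separate, relaxed molecules of the two sides, right-hand side less left-hand side; the level B3LYP-D3(BJ)/def2-SVP and electronic energy are common to the four reaction energies.

The chloro member's reaction energy in the gas phase amounts to -36.2 kcal/mol, the fluoro member's to -40.8 kcal/mol; the fluoro member's reaction energy is the lower of the two, by 4.6 kcal/mol.

For the reaction energy in a conductor-like polarizable continuum model of toluene the calculation returns -34.6 kcal/mol for the chloro member and -39.0 kcal/mol for the fluoro member; the two differ by 4.4 kcal/mol, with the fluoro member the lower.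

Subtracting the chloro member's reaction energy from the fluoro member's gives the energy of a formal exchange: the fluoro member's reaction forwards, the chloro member's backwards.

From the gas phase to the conductor-like model of toluene, +1.6 kcal/mol is the shift of the chloro member's reaction energy and +1.8 kcal/mol that of the fluoro member's; with its sign, the difference is -4.6 kcal/mol before and -4.4 kcal/mol after the change, 0.2 kcal/mol apart.

For this class the count runs over 533 pairs, which draw on 315 reactions: 0.3 kcal/mol is the median size of a difference's change, 1.1 kcal/mol that of a reaction energy's shift; in eight pairs out of ten the change is 0.5 kcal/mol or less; of 414 pairs with a lower member in the gas phase, that member is still the lower in the conductor-like model of toluene in 395, the other one in none, and the call is too close in 19; that count includes this pair.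

Looking ahead to the next pair of this class, the difference in the gas phase is kept as the estimate in the conductor-like model of toluene, with 0.5 kcal/mol either way covering eight cases out of ten; the lower member stays the lower in 395 of 414 pairs that can be ranked; the 0.3 kcal/mol of a difference compares with 1.1 kcal/mol for a reaction energy on its own: at least double; what is measured is the change of medium, not the error of the continuum model.

The rule, applied to this pair, misses by 0.2 kcal/mol, within the 0.5 kcal/mol allowed; the fluoro member stays the lower member, in the gas phase and in the conductor-like model of toluene.

How often such an estimate holds was counted on some computed cases of the class; for further cases it may hold less often.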